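`C[C:3](=[CH:2][CH-:9][N+:8](c1ccc([N+](=O)[O-])cc1)=[CH2:1])[CH3:7]>>C[C:3](/[CH:2]=[CH:9]\[N:8](c1ccc([N+](=O)[O-])cc1)[CH3:1])=[CH2:7]`

`C[C:3](=[CH:2][CH-:9][N+:8](c1c(F)c(F)c(F)c(F)c1F)=[CH2:1])[CH3:7]>>C[C:3](/[CH:2]=[CH:9]\[N:8](c1c(F)c(F)c(F)c(F)c1F)[CH3:1])=[CH2:7]`

One class holds both reactions shown: taken from left to right as drawn, either one is a [1,6] shift of hydrogen from a methyl group, cis to the dipole on the far carbon of the vinyl group, to the methylene end of a vinyl azomethine ylide, giving an N-methyl-1-aminodiene.

The 4-nitrophenyl member and the pentafluorophenyl member share their reacting atoms: each has the chain C1, N8, C9, C2, C3, C7, with H7 on C7, and the same bonds change in each. On the left-hand side of each reaction stands a vinyl azomethine ylide. C1 is a methylene end doubly bonded to a positively charged N8, C9 carries the formal negative charge, C2 and C3 are joined by a double bond, and C3 bears two methyl groups, one of which is C7. On the right-hand side stands a diene with a methyl group, C1, on N8 and a methylene end at C7; the formal charges on N8 and C9 are gone. The right-hand side has the new bond H7-C1, and H7-C7 is lost. C7-C3 rises to a double bond. C2-C9 also rises to a double bond, drawn with C3 and N8 cis across it. C3-C2 drops to a single bond, and N8-C1 drops to a single bond. The one group that is changed is the aryl group, which stands on N8 on both sides, directly on an atom whose bonds change. In the 4-nitrophenyl member, a nitro group sits on the ring carbon opposite the one bonded to N8. In the pentafluorophenyl member, each of the five other ring carbons bears a fluorine atom.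

The same structures, those optimised at B3LYP-D3(BJ)/def2-SVP, are used at both levels; the four reaction energies are electronic energies, computed for the gas phase; for both members the reaction energy is taken between the reactant and the product, each at its lowest located minimum, right-hand side less left-hand side; lower means further towards the negative; at 1.0 kcal/mol or less apart, two reaction energies are too close to call.

The reaction energies at B3LYP/def2-SVP are -27.1 kcal/mol (the 4-nitrophenyl member) and -23.7 kcal/mol (the pentafluorophenyl member); the two differ by 3.4 kcal/mol, with the 4-nitrophenyl member the lower.

At B3LYP-D3(BJ)/def2-SVP the reaction energy of the 4-nitrophenyl member is -28.4 kcal/mol and that of the pentafluorophenyl member -27.4 kcal/mol; neither is named as the lower, since 1.0 kcal/mol is too close to call.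

On paper, the pentafluorophenyl member's reaction forwards and the 4-nitrophenyl member's backwards add up to an exchange, whose energy is the pentafluorophenyl member's reaction energy less the 4-nitrophenyl member's.

The shifts from B3LYP/def2-SVP to B3LYP-D3(BJ)/def2-SVP are -1.3 kcal/mol (the 4-nitrophenyl member) and -3.7 kcal/mol (the pentafluorophenyl member); the difference reads +3.4 kcal/mol at B3LYP/def2-SVP and +1.0 kcal/mol at B3LYP-D3(BJ)/def2-SVP and so changes by 2.4 kcal/mol.

Within the class (58 counted pairs from 63 reactions), by size, reaction energies shift by 1.0 kcal/mol in the median and differences change by 0.4 kcal/mol; eight in ten differences change by no more than 1.0 kcal/mol; ranking is possible at B3LYP/def2-SVP for 50 pairs: at B3LYP-D3(BJ)/def2-SVP the ranking comes out the same in 49, opposite in none, too close to call in 1; this pair was itself counted for the class.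

If a pair is a new one of this class, take the difference at B3LYP-D3(BJ)/def2-SVP to be its value at B3LYP/def2-SVP: within 1.0 kcal/mol of that value eight times out of ten; the lower member stays the lower in 49 of 50 pairs that can be ranked; for a single reaction energy the median shift is 1.0 kcal/mol: at least twice a difference's 0.4 kcal/mol; agreement between the two settings is counted; the accuracy of either level is a separate matter.

In this pair the difference changes by 2.4 kcal/mol, outside the rule's 1.0 kcal/mol; the 4-nitrophenyl member lies lower at B3LYP/def2-SVP, while at B3LYP-D3(BJ)/def2-SVP no lower member can be named.

How often such an estimate holds was counted on some computed cases of the class; for further cases it may hold less often.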